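In `CC(=O)OC[CH:1]=[O+:8][BH3-:3]>>CC(=O)OC[CH2:1][O:8][BH2:3]`, the reacting carbon C1 bears one hydrogen and a methylene group, and that methylene group carries the single-bonded oxygen of an acetate ester. The ester oxygen in turn is bound to the acetyl carbonyl carbon, which bears a methyl group. The oxygen O8 is doubly bonded to C1 and singly bonded to B3; it carries a formal positive charge, while B3, which bears three hydrogens including H3, carries a formal negative charge. The reactant is the adduct of borane with acetoxyacetaldehyde, joined through the aldehyde oxygen. In this step H3 passes from boron to carbon within the adduct: the B3-H3 bond breaks, the H3-C1 bond forms, and C1-O8 drops to a single bond. The product is an alkoxyborane, with O8 and B3 formally neutral: C1 now bears two hydrogens, the former H3 among them, and B3 bears two.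

This reaction's class has a card (a summary in numbers, counted over reactions of one class), which rests on 44 reactions of our own computing; each is, as drawn, a hydride shift from boron to carbon in the Lewis adduct of a borane and a carbonyl compound; all of them start from the adduct of formaldehyde, an aldehyde whose formyl group stands on a saturated carbon, methyl glyoxylate, or a ketone, and borane or dimethylborane, and have their barrier counted from that adduct, not from the free reactants. Energies are electronic energies at ωB97M-V/def2-TZVP//B3LYP-D3(BJ)/def2-SVP in the gas phase; a barrier counts from the minimum at the reactant end of the path. The card's barriers have a median of 13.2 kcal/mol; eight of ten lie between 11.0 kcal/mol and 14.8 kcal/mol. On its own members, one left out at a time, the card's estimate errs by 1.1 kcal/mol on the mean and stays within two kcal/mol for 82% of them. The other members' median gives this reaction 13.2 kcal/mol. Calculated, this reaction's barrier is 12.8 kcal/mol. Of the card's barriers eight in ten fill a range, and this one lies inside it. The estimate missed by 0.4 kcal/mol, too high; that is smaller than the card's mean error of 1.1 kcal/mol. At the saddle point, eight of ten of the card's reactions show H3-C1 at 1.95 Å to 2.12 Å; estimate 2.06 Å, calculation 2.02 Å; eight of ten of the card's reactions show B3-H3 at 1.24 Å to 1.26 Å; estimate 1.24 Å, calculation 1.25 Å.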